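Start with what is drawn. The reactant `C[C@]12C[C@H]1CO2` is a small fused bicycle: a three-membered carbon ring shares one edge with a four-membered ring that holds the oxygen. With labels it is `C[C@:8]12[C@H]([CH2:3][O:1]1)[CH2:5]2`. C8 carries a methyl group and is bonded to O1, to the methylene carbon C5 and to the unlabelled ring methine. C3 is a methylene carbon bonded to O1 and to that same methine, and H3 is one of its hydrogens. The product `C[C:8]1=[O+:1][CH-:3][C@@H]1[CH3:5]` keeps the four-membered ring. In going there, C8-C5 breaks, C3-H3 breaks and C5-H3 forms, so C5 ends as a methyl group on the former methine. C3 is drawn with a negative formal charge, O1 with a positive one, and C8-O1 gains double-bond character.

From these structures the forecaster reasoned that opening the three-membered ring would be the easiest thing to set going. It thought that C8 could lean on the neighbouring oxygen and on its methyl group as C8-C5 stretched, and that this support should let the cleavage move before C3-H3. The freed C5 end was then expected to reach across the methine and pull H3 off C3. The forecaster pictured one transition state but a path in two stages, with the ring opening expected to come ahead of the hydrogen migration. The forecaster judged the product to be costly, so the transition state should be late. It also expected the barrier to reflect a carbon-carbon cleavage coupled to a hydrogen shift between carbons that are not bonded to each other.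

Now the path itself, walked from the reactant end. Two conventions come in beforehand: bond orders are Wiberg bond orders in the IAO basis, and barriers are counted from the minimum at the reactant end of the path; unless something else is named they are given in electronic energy, in the gas phase, at B3LYP-D3(BJ)/def2-SVP.

The place to look near the start is the three-membered ring and the distance from H3 to C5. The calculation finds that at 1% of the stretch of the path in which the bonds change the electronic energy at B3LYP-D3(BJ)/def2-SVP in the gas phase is 24.1 kcal/mol above the minimum at the reactant end of the path, with C5-H3 at 2.47 Å (bond order 0.01), C3-H3 at 1.10 Å (0.95), C8-C5 at 1.81 Å (0.82).

Next, look at the hydrogen where the energy tops out, between its two carbons. In the computed path at 78% of that stretch the energy is 81.4 kcal/mol, with C5-H3 at 1.44 Å (bond order 0.48), C3-H3 at 1.43 Å (0.46), C8-C5 at 2.23 Å (0.28). That point is the saddle point itself: the transition state comes at 78% of the stretch of the path in which the bonds change.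

How high is the climb? The path's own level returns a barrier in electronic energy above the minimum at the reactant end of the path at B3LYP-D3(BJ)/def2-SVP in the gas phase that comes to 81.4 kcal/mol. A single-point check on the same geometries shows a barrier in electronic energy above the minimum at the reactant end of the path at ωB97M-V/def2-TZVP//B3LYP-D3(BJ)/def2-SVP in the gas phase that comes to 85.8 kcal/mol. On the height, the blind forecast of 50.0 kcal/mol for the barrier in electronic energy above the minimum at the reactant end of the path at B3LYP-D3(BJ)/def2-SVP in the gas phase came out 31.4 kcal/mol too low.

What about the two bonds to H3? For the hand-over of the hydrogen, along the path C3-H3 and C5-H3 change together. At the saddle point C3-H3 and C5-H3 are about equally far along at the transition state, and C8-C5 is further along than C3-H3 at the transition state.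

Regarding the sequence, the blind forecast that C8-C5 would change before C3-H3 along the path has the numbers leaning in its favour: they put C8-C5 ahead, though not by enough on every measure for a firm call. The forecast that the path would run in two stages does not hold: the path runs in one stage. As to where the saddle point sits, the forecast that the transition state would be late does not hold: judged by how far the bond changes have come, the transition state is central.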